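Notes on the pair `[CH2:1]=[CH:5]/[CH:11]=[CH:3]\[CH:4]=[CH:8]/[CH2:6]c1ccc(F)cc1` and `[CH2:1]=[CH:5]/[CH:11]=[CH:3]\[CH:4]=[CH:8]/[CH2:6]Cc1ccccc1`. Both have the same triene chain, running from a methylene end, C1, through C5, C11, C3, C4 and C8 to a saturated carbon, C6, that carries H6. The one change sits on C6: in the 4-fluorophenyl member the aryl ring is bonded straight to C6, and in the benzyl member a methylene carbon stands between C6 and the phenyl ring. H6 moves from C6 to C1, written out for the 4-fluorophenyl member as `Fc1ccc([CH2:6]/[CH:8]=[CH:4]\[CH:3]=[CH:11]/[CH:5]=[CH2:1])cc1>>Fc1ccc(/[CH:6]=[CH:8]/[CH:4]=[CH:3]\[CH:11]=[CH:5]/[CH3:1])cc1`. H6-C1 forms and H6-C6 breaks. C6-C8 rises to a double bond, as do C4-C3 and C11-C5; C8-C4 drops to a single bond, as do C3-C11 and C5-C1. In both members, then, the varied group stands on a reacting atom, one that gives up H6 and ends doubly bonded to C8.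

The forecaster reasoned that the group on C6 would be the decisive difference. In the 4-fluorophenyl member the ring should be conjugated with the new chain in the product and only weakly coupled to C6 in the reactant. The forecaster expected part of that gain in conjugation to appear at the saddle point. An aryl ring should stabilise the partial double-bond character that the transition state would carry at C6. The phenyl ring of the benzyl member would stay one bond removed from C6, and it should act as a plain alkyl substituent. The forecaster concluded that the 4-fluorophenyl member would have the lower barrier, and it guessed a size for the gap.

Unless something else is named, an energy here is an electronic energy at ωB97M-V/def2-TZVP on geometries from B3LYP-D3(BJ)/def2-SVP in the gas phase, and a barrier is counted from the reactant at its lowest located minimum. On the ordering of the two members, the blind forecast that the 4-fluorophenyl member would have the lower barrier holds: the barrier in electronic energy above the reactant at its lowest located minimum at ωB97M-V/def2-TZVP//B3LYP-D3(BJ)/def2-SVP in the gas phase for the 4-fluorophenyl member, 25.2 kcal/mol, is lower than that for the benzyl member, 28.4 kcal/mol. The blind forecast of 2.5 kcal/mol for the gap by which the 4-fluorophenyl member would lie below the other, both barriers taken in electronic energy above the reactant at its lowest located minimum at ωB97M-V/def2-TZVP//B3LYP-D3(BJ)/def2-SVP in the gas phase, came out 0.7 kcal/mol too small, which counts as a hit. Read from one member to the other, the barrier in electronic energy above the reactant at its lowest located minimum at ωB97M-V/def2-TZVP//B3LYP-D3(BJ)/def2-SVP in the gas phase of the benzyl member lies 3.2 kcal/mol above that of the 4-fluorophenyl member.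

Now each saddle point. The group stands on C6. The bond to ask about next is H6-C6, with H6-C1 beside it. For the migrating hydrogen of the aryl case, H6-C1 at the transition state of the 4-fluorophenyl member, 1.41 Å, is longer than H6-C6, 1.33 Å. The benzyl case has the same two bonds to look at, and there H6-C1 at the transition state of the benzyl member, 1.38 Å, and H6-C6, 1.36 Å, are about the same.

To say how far each bond has come I need bond orders, and by bond order is meant the Wiberg bond order in the IAO basis, at B3LYP-D3(BJ)/def2-SVP. Taking the members one at a time, at the transition state of the 4-fluorophenyl member, H6-C6 and H6-C1 are about equally far along. Turning to the benzyl chain, at the transition state of the benzyl member, H6-C6 and H6-C1 are about equally far along. On the place of the saddle point along the path, the transition state is central in both members. Set side by side, the two members are about the same in the H6-C1 distance, the H6-C6 distance, the mean share of their change in bond order that the two forming and breaking bonds have made and the synchronicity, all at the transition state.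

That leaves the other end of the step, the triene with a methyl end at C1 and C6 doubly bonded to C8: the reaction energy in electronic energy between the separate, relaxed molecules of the two sides at ωB97M-V/def2-TZVP//B3LYP-D3(BJ)/def2-SVP in the gas phase for the 4-fluorophenyl member, -4.7 kcal/mol, is lower than that for the benzyl member, -1.6 kcal/mol. The last comparison returns to the barriers: the barrier in electronic energy above the reactant at its lowest located minimum at B3LYP-D3(BJ)/def2-SVP in the gas phase for the benzyl member, 22.3 kcal/mol, is higher than that for the 4-fluorophenyl member, 18.2 kcal/mol.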